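`CC(C)(C)[N:4]=[N+:6]=[N-:9].C[C:1]1=[CH:5]C1>>CC(C)(C)[N:4]1[N:6]=[N:9][C@@H:5]2C[C@:1]12C`

`CC[N:4]=[N+:6]=[N-:9].C[C:1]1=[CH:5]C1>>CC[N:4]1[N:6]=[N:9][C@@H:5]2C[C@:1]12C`

One class holds both reactions shown: taken from left to right as drawn, either one is a 1,3-dipolar cycloaddition of an azide to an alkene.

The single change between the two structures is the group on N4: a tert-butyl group in the tert-butyl member, an ethyl group in the ethyl member. The left-hand side of each reaction holds two molecules. One is an azide, a chain of the three nitrogens N4, N6 and N9, drawn with double bonds N4-N6 and N6-N9, a positive charge on N6 and a negative charge on N9. The other is a ring of three carbons with the double bond C1-C5, a methyl group on C1 and a hydrogen on C5. The right-hand side holds one molecule with no formal charges. Its ring of five atoms, N4, N6, N9, C5 and C1, shares C1-C5 with the ring of three carbons. Two bonds stand on the right-hand side that the left-hand side lacks: N4-C1 and N9-C5. No pair of bonded atoms is parted: N4-N6 drops to a single bond, and C1-C5 drops to a single bond. On the left-hand side the changed group sits on N4, an atom whose bonds change, at the end of the azide chain. On the right-hand side it sits on N4 as well, now a ring atom bonded to N6 and C1.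

The structures of reactants and products were optimised once, at B3LYP-D3(BJ)/def2-SVP, and both levels use them; lower means more negative or less positive, and a lower member is named only where the two differ by more than 1.0 kcal/mol; the reaction energies compared are electronic ones, for the gas phase; both reaction energies are defined alike: the difference between the separate, relaxed molecules of the two sides, with the left-hand side subtracted.

The reaction energies at M06-2X/def2-TZVP are -47.1 kcal/mol (the tert-butyl member) and -51.0 kcal/mol (the ethyl member); the two differ by 3.9 kcal/mol, with the ethyl member the lower.

The tert-butyl member has a reaction energy of -51.4 kcal/mol at ωB97M-V/def2-TZVP, the ethyl member one of -55.1 kcal/mol, so that the ethyl member lies 3.7 kcal/mol lower.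

On paper, the ethyl member's reaction forwards and the tert-butyl member's backwards add up to an exchange, whose energy is the ethyl member's reaction energy less the tert-butyl member's.

On going from M06-2X/def2-TZVP to ωB97M-V/def2-TZVP the reaction energy of the tert-butyl member shifts by -4.3 kcal/mol, the one of the ethyl member by -4.1 kcal/mol; the difference was -3.9 kcal/mol and becomes -3.7 kcal/mol: a change of 0.2 kcal/mol.

In this class, where 490 pairs of 505 reactions are counted, signs aside, the median is 3.4 kcal/mol for a reaction energy's shift and 0.2 kcal/mol for a difference's change, and 0.4 kcal/mol bounds the change in eight pairs out of ten; of 333 pairs with a lower member at M06-2X/def2-TZVP, that member is still the lower at ωB97M-V/def2-TZVP in 317, the other one in none, and the call is too close in 16; this pair is part of that count.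

Given a further pair from this class, no correction is applied: the difference at M06-2X/def2-TZVP is taken over at ωB97M-V/def2-TZVP, and eight times out of ten that misses by 0.4 kcal/mol or less; in 317 of the 333 ranked pairs the lower member stays the same; the 0.2 kcal/mol of a difference compares with 3.4 kcal/mol for a reaction energy on its own: at least double; whether either level is right in itself, these counts do not say.

This pair: a change of 0.2 kcal/mol in the difference, within the 0.4 kcal/mol that covers eight pairs in ten; the ranking is the same both times: the ethyl member lies lower at M06-2X/def2-TZVP and at ωB97M-V/def2-TZVP.

How often such an estimate holds was counted on some computed cases of the class; for further cases it may hold less often.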